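As drawn, an ethoxy group and a furan ring sit on the reacting carbons of the two partners: `CCO[c:8]1nc[cH:9][n:5][n:3]1.c1coc([C:6]#[CH:1])c1>>CCO[c:8]1nc[cH:9][cH:1][c:6]1-c1ccco1.[N:5]#[N:3]`. The step drawn here, read from left to right, is a Diels-Alder reaction of a triazine or pyridazine with an alkyne in which dinitrogen leaves in the same kinetic step. From the saddle point the path followed at this level leads down to the aromatic ring and dinitrogen and passes the bicyclic adduct's geometry without stopping at a minimum. The triazine is a six-membered ring with three nitrogens. C8 carries the ethoxy group through its oxygen and sits between N3 and the unlabelled ring nitrogen. C9 carries a hydrogen and sits between N5 and an unlabelled ring carbon, which has a hydrogen of its own. N3 and N5 are neighbours, and C8 and C9 stand opposite each other across the ring. The other partner is a terminal alkyne. C6 carries the furan ring, joined at the furan carbon next to the furan oxygen, and C1 carries a hydrogen. Two bonds form, C8-C6 and C9-C1. The carbon with the ethoxy group is thereby tied to the carbon with the furan ring, and the two carbons with hydrogens are tied to each other. Two bonds break, C8-N3 and N5-C9, and N3 and N5 leave the ring still joined to each other, now by a triple bond, as dinitrogen. New in the product is a pyridine ring, six-membered with one nitrogen, in which C6 and C1 take the places of N3 and N5. The triple bond between C6 and C1 has become a bond of that ring, with the furan ring on C6 next to the ethoxy-bearing C8. Counted from the separated molecules: electronic energies, gas phase, geometries from B3LYP-D3(BJ)/def2-SVP throughout. Between M06-2X/def2-TZVP and ωB97M-V/def2-TZVP this step's barrier moves by +0.3 kcal/mol: from 26.4 kcal/mol to 26.7 kcal/mol. The moves of 296 steps computed alike in its class have the median -0.5 kcal/mol; the middle eight tenths reach from -1.0 kcal/mol to -0.1 kcal/mol: this step lies over the upper end of that span. The class's median move, -0.5 kcal/mol, is slight, and the allowance is what counts; for a next step of this class computed alike, add the class's median to its barrier at M06-2X/def2-TZVP and allow 0.5 kcal/mol either way for the barrier at ωB97M-V/def2-TZVP: in the class itself that held for eight of ten or more of the steps. Left as it stands, this step's 26.4 kcal/mol at M06-2X/def2-TZVP lies 0.3 kcal/mol from its barrier at ωB97M-V/def2-TZVP; the sum with the median is 25.9 kcal/mol, 0.8 kcal/mol the distance left: outside the allowance; on this step the median added makes the miss larger, not smaller. This step is not among the 296 steps counted.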